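The chloro member: `Cl[C:7]#[N+:8][O-:3].CC(C)(C)[C:5](c1ncco1)=[S:4]>>CC(C)(C)[C@:5]1(c2ncco2)[O:3][N:8]=[C:7](Cl)[S:4]1`. The hydrogen member: `[CH:7]#[N+:8][O-:3].CC(C)(C)[C:5](c1ncco1)=[S:4]>>CC(C)(C)[C@:5]1(c2ncco2)[O:3][N:8]=[CH:7][S:4]1`. Taken from left to right as drawn, each of the two reactions is a 1,3-dipolar cycloaddition of a nitrile oxide to a thiocarbonyl group.

Both reactions have the same thioketone on the left-hand side: C5 carries a tert-butyl group and an oxazole ring and is joined to S4 by a double bond. Beside it stands a nitrile oxide, a chain of three atoms in which O3 bears a negative formal charge, N8 bears a positive one, and C7 is joined to N8 by a triple bond. The right-hand side of each reaction is a single molecule with a five-membered ring that runs through C5, O3, N8, C7 and S4 and back to C5. Two bonds are new there: C7-S4 joins the carbon end of the chain to the sulfur of the thioketone, and O3-C5 joins the oxygen end of the chain to the carbon of the thioketone. C7-N8 drops to a double bond, S4-C5 drops to a single bond, and the formal charges on O3 and N8 are gone. C5 now bears four different groups and is drawn with a defined configuration. The one group that is changed is the substituent on C7: a chlorine atom in the chloro member, a hydrogen atom in the hydrogen member. On the left-hand side it stands on the carbon end of the chain. On the right-hand side it stands on the ring carbon between N8 and S4. On both sides, then, it sits directly on an atom whose bonds change.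

Two reaction energies within 1.0 kcal/mol of each other are too close to call; otherwise the more negative one is named as the lower; the four reaction energies are computed at B3LYP-D3(BJ)/def2-SVP for the gas phase; a reaction energy is, for both members, the difference between the separate, relaxed molecules of the two sides, left-hand side subtracted from right-hand side; neither kind of energy has structures of its own: structures and harmonic frequencies are those of B3LYP-D3(BJ)/def2-SVP; the conditions behind a free energy are an ideal gas at 1 atm for each molecule, and 298.15 K; a product that is one molecule has less free motion than the two reactants had, and only the free energy counts that loss of entropy. In electronic energy the reaction energy of the chloro member is -45.6 kcal/mol and that of the hydrogen member -37.7 kcal/mol: a difference of 7.9 kcal/mol, and the chloro member lies lower. The chloro member has a reaction energy of -28.6 kcal/mol in free energy, the hydrogen member one of -22.2 kcal/mol; the chloro member's reaction energy is the lower of the two, by 6.4 kcal/mol. Run the hydrogen member's reaction forwards and the chloro member's backwards, on paper: the energy of that exchange is the hydrogen member's reaction energy less the chloro member's. From electronic energy to free energy, +17.0 kcal/mol is the shift of the chloro member's reaction energy and +15.5 kcal/mol that of the hydrogen member's; the difference reads +7.9 kcal/mol in electronic energy and +6.4 kcal/mol in free energy and so changes by 1.5 kcal/mol. The count for this class covers 83 pairs built from 59 reactions: by size, reaction energies shift by 16.4 kcal/mol in the median and differences change by 0.8 kcal/mol; eight in ten differences change by no more than 1.0 kcal/mol; of 55 pairs with a lower member in electronic energy, that member is still the lower in free energy in 53, the other one in none, and the call is too close in 2; the pairs counted for the class include this pair. For a pair of the class that was not counted, the difference in electronic energy serves as the estimate in free energy, to within 1.0 kcal/mol eight times out of ten; of the 55 ranked pairs the ranking survives in 53; one reaction energy alone shifts by 16.4 kcal/mol in the median, at least double the 0.8 kcal/mol of a difference; the 1.0 kcal/mol reflects how the differences scatter, not how accurate the harmonic treatment is. The rule, applied to this pair, misses by 1.5 kcal/mol, outside the 1.0 kcal/mol allowed; the ranking is the same both times: the chloro member lies lower in electronic energy and in free energy.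

How often such an estimate holds was counted on some computed cases of the class; for further cases it may hold less often.

The electronic reaction energies are better taken from ωB97M-V/def2-TZVP, which on the same geometries gives -54.8 kcal/mol for the chloro member and -45.6 kcal/mol for the hydrogen member.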